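`CS[C:7]([O:6][C@@H:9](CCOC(C)=O)[CH2:1]C)=[S:8]>>CC(=O)OCC/[CH:9]=[CH:1]/C.CS[C:7](=[O:6])[SH:8]`

`COC(=O)CC[C@H:9]([CH2:1]C)[O:6][C:7](SC)=[S:8]>>COC(=O)CC/[CH:9]=[CH:1]/C.CS[C:7](=[O:6])[SH:8]`

As drawn, from left to right, either reaction is a Chugaev elimination.

The acetoxymethyl member and the (methoxycarbonyl)methyl member share one reacting core. Each reactant is a methyl xanthate of a secondary alcohol: O6 joins the secondary carbon C9 to the thiocarbonyl carbon C7, which also bears the doubly bonded sulfur S8 and a methylthio group. Next to C9 stands C1, a methylene carbon that carries a methyl group and the hydrogen H1. In both members the H1-S8 bond forms, while the H1-C1 and C9-O6 bonds break. The reacting atoms C1, H1, S8, C7, O6 and C9 form a ring of six atoms. C1-C9 rises to a double bond, O6-C7 rises to a double bond, and C7-S8 drops to a single bond. The one change lies outside this ring. C9 also bears a methylene carbon, and that carbon carries an acetoxymethyl group in the acetoxymethyl member and a (methoxycarbonyl)methyl group in the (methoxycarbonyl)methyl member. The changed group therefore sits further off, with one methylene carbon between it and C9. Each reaction gives a trans alkene that keeps the changed group, and both give the same second product, a methyl dithiocarbonate with a thiol end.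

The geometries come from the gas phase for both media; the numbers compared are electronic energies at B3LYP-D3(BJ)/def2-SVP; both members' barriers are counted from the reactant at its lowest located minimum; which barrier is the lower is said only for gaps over 1.0 kcal/mol.

In the gas phase the calculation gives 34.1 kcal/mol for the acetoxymethyl member and 37.7 kcal/mol for the (methoxycarbonyl)methyl member; the gap is 3.6 kcal/mol, and the lower barrier is the acetoxymethyl member's.

In a conductor-like polarizable continuum model of toluene the barrier is 32.6 kcal/mol for the acetoxymethyl member and 36.6 kcal/mol for the (methoxycarbonyl)methyl member, a gap of 4.0 kcal/mol with the acetoxymethyl member as the lower.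

Set against the gas phase, the conductor-like model of toluene moves the acetoxymethyl member's barrier by -1.5 kcal/mol and the (methoxycarbonyl)methyl member's by -1.1 kcal/mol; with its sign, as the (methoxycarbonyl)methyl member's barrier less the acetoxymethyl member's, the gap reads +3.6 kcal/mol and then +4.0 kcal/mol: a move of 0.4 kcal/mol.

Taking the counted pairs of the class together, 117 pairs of 137 reactions, by size, the median move is 0.8 kcal/mol for a barrier and 0.3 kcal/mol for a gap, and eight gaps of ten move by 0.7 kcal/mol or less; among the 85 pairs with a called gap in the gas phase the order is the same in the conductor-like model of toluene for 78, the other way round for none and too close to call for 7; this pair is among those counted.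

With a further pair of the class in view, take the gap in the gas phase as the estimate of the gap in the conductor-like model of toluene, usually to within 0.7 kcal/mol; against a gap's 0.3 kcal/mol, a barrier's own median move is 0.8 kcal/mol: twice as much or more; these numbers are on the change of medium alone, not on how true the continuum model is.

This pair's gap moves by 0.4 kcal/mol, within the allowance of 0.7 kcal/mol; and the order stands: the lower barrier is the acetoxymethyl member's in the gas phase and in the conductor-like model of toluene.

How often such an estimate holds was counted on some computed cases of the class; for further cases it may hold less often.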